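`C[C@@:9]1(c2cccc(Cl)c2)[CH:6]=[CH:4][O:5]1`

A: O5-C9 is the one bond that has to break in `C[C@@:9]1(c2cccc(Cl)c2)[CH:6]=[CH:4][O:5]1>>C/[C:9](c1cccc(Cl)c1)=[CH:6]/[CH:4]=[O:5]`.

B: What happens to the other ring bonds?

A: O5-C4 rises to a double bond. C6-C9 rises to a double bond too, and C4-C6 drops to a single bond.

B: And what is carried along?

A: C9 bears a methyl group and a chlorophenyl group, and neither of them is touched. The drawn reactant is a ring of four atoms; the drawn product is an open chain with an aldehyde at one end.

B: Which name do we give the step?

A: The step drawn here, read from left to right, is a four-electron ring opening of a 2H-oxete.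

B: How high is the barrier, then? And is that one number, or several, once we change what we count?

A: We take them in turn, and we fix the convention at the start. Energies are given in electronic energy at ωB97M-V/def2-TZVP//B3LYP-D3(BJ)/def2-SVP in the gas phase, unless something else is named, and a barrier is counted from the reactant at its lowest located minimum.

B: So what is the bare number?

A: The calculation finds a barrier in electronic energy above the reactant at its lowest located minimum at ωB97M-V/def2-TZVP//B3LYP-D3(BJ)/def2-SVP in the gas phase that comes to 26.5 kcal/mol.

B: Now put in the zero-point energy.

A: With that term the saddle point stands at a barrier in electronic energy with zero-point energy above the reactant at its lowest located minimum at ωB97M-V/def2-TZVP//B3LYP-D3(BJ)/def2-SVP in the gas phase that comes to 24.7 kcal/mol.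

B: What is the enthalpy of activation, in one line?

A: It is the heat taken up at constant pressure in going from the reactant to the transition state.

B: And its value here?

A: For this step the figure is a barrier in enthalpy above the reactant at its lowest located minimum at ωB97M-V/def2-TZVP//B3LYP-D3(BJ)/def2-SVP in the gas phase that comes to 24.8 kcal/mol.

B: Free energy next, with plain harmonic modes.

A: The harmonic treatment gives a barrier in free energy (harmonic, 1 atm) above the reactant at its lowest located minimum at ωB97M-V/def2-TZVP//B3LYP-D3(BJ)/def2-SVP in the gas phase that comes to 24.6 kcal/mol.

B: Does the treatment of low modes change that?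

A: The Grimme treatment gives a barrier in free energy (low modes after Grimme, 1 atm) above the reactant at its lowest located minimum at ωB97M-V/def2-TZVP//B3LYP-D3(BJ)/def2-SVP in the gas phase that comes to 24.5 kcal/mol.

B: And the standard state?

A: In the molar standard state, the harmonic value is a barrier in free energy (harmonic, 1 M) above the reactant at its lowest located minimum at ωB97M-V/def2-TZVP//B3LYP-D3(BJ)/def2-SVP in the gas phase that comes to 24.6 kcal/mol, and the Grimme value is a barrier in free energy (low modes after Grimme, 1 M) above the reactant at its lowest located minimum at ωB97M-V/def2-TZVP//B3LYP-D3(BJ)/def2-SVP in the gas phase that comes to 24.5 kcal/mol.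

B: Keep the geometries and change the level. What then?

A: With the saddle point and the minima on both sides kept as optimised at B3LYP-D3(BJ)/def2-SVP, the barrier in electronic energy above the reactant at its lowest located minimum in the gas phase comes to 21.9 kcal/mol at B3LYP-D3(BJ)/def2-SVP, 19.4 kcal/mol at B3LYP-D3(BJ)/def2-TZVP, 29.3 kcal/mol at M06-2X/6-311+G(d,p), 28.3 kcal/mol at ωB97X-D/def2-SVP and 26.5 kcal/mol at ωB97M-V/def2-TZVP.

B: Against the level of the geometry itself, what does each of those amount to?

A: Set against B3LYP-D3(BJ)/def2-SVP, B3LYP-D3(BJ)/def2-TZVP//B3LYP-D3(BJ)/def2-SVP lowers the barrier, counted from the reactant at its lowest located minimum, by 2.5 kcal/mol, both in electronic energy in the gas phase. Set against B3LYP-D3(BJ)/def2-SVP, M06-2X/6-311+G(d,p)//B3LYP-D3(BJ)/def2-SVP raises the barrier, counted from the reactant at its lowest located minimum, by 7.4 kcal/mol, both in electronic energy in the gas phase. Set against B3LYP-D3(BJ)/def2-SVP, ωB97X-D/def2-SVP//B3LYP-D3(BJ)/def2-SVP raises the barrier, counted from the reactant at its lowest located minimum, by 6.4 kcal/mol, both in electronic energy in the gas phase.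

B: Last, the solvent. What do the continuum models do?

A: Going from the gas phase to a conductor-like polarizable continuum model of toluene at B3LYP-D3(BJ)/def2-SVP, in electronic energy, lowers the barrier, counted from the reactant at its lowest located minimum, by 1.1 kcal/mol. Going from the gas phase to the SMD (solvation model based on density) continuum model of toluene at B3LYP-D3(BJ)/def2-SVP, in electronic energy, moves the barrier, counted from the reactant at its lowest located minimum, by 0.9 kcal/mol, which counts as about the same.

B: And the two for acetonitrile?

A: Going from the gas phase to a conductor-like polarizable continuum model of acetonitrile at B3LYP-D3(BJ)/def2-SVP, in electronic energy, lowers the barrier, counted from the reactant at its lowest located minimum, by 2.1 kcal/mol. Going from the gas phase to the SMD (solvation model based on density) continuum model of acetonitrile at B3LYP-D3(BJ)/def2-SVP, in electronic energy, lowers the barrier, counted from the reactant at its lowest located minimum, by 1.7 kcal/mol.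

B: Where does the step lead?

A: The step carries a reaction energy of -26.0 kcal/mol in electronic energy between the minima at the two ends of the path at B3LYP-D3(BJ)/def2-SVP in the gas phase. The same path carries a reaction energy of -20.6 kcal/mol in electronic energy between the minima at the two ends of the path at ωB97M-V/def2-TZVP//B3LYP-D3(BJ)/def2-SVP in the gas phase.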